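`[CH2:9]=[N+:1]=[N-:4].CC[C:8](C)=[S:3]`

Two bonds have to be made, C9-S3 and N4-C8, and none has to be broken outright: `[CH2:9]=[N+:1]=[N-:4].CC[C:8](C)=[S:3]>>CC[C@@:8]1(C)[N:4]=[N:1][CH2:9][S:3]1`. The step drawn here, read from left to right, is a 1,3-dipolar cycloaddition of a diazo compound to a thiocarbonyl group. The diazo compound is diazomethane: its carbon C9 bears two hydrogens and is doubly bonded to N1, which carries the formal positive charge, while the terminal N4 carries the formal negative charge. The second molecule is a thioketone, whose thiocarbonyl carbon C8 bears a methyl and an ethyl group and is doubly bonded to S3. C9-N1 drops to a single bond, and S3-C8 drops to a single bond. The new ring contains C8, N4, N1, C9 and S3, and the formal charges are gone. C8 is now a stereocentre bearing S3, N4, the methyl and the ethyl group, and C9 bears S3, N1 and its two hydrogens. Measured from the separated molecules, the two barriers share one level, B3LYP-D3(BJ)/def2-SVP in the gas phase, which also gave geometries and harmonic frequencies; in this class two molecules meet at the saddle point. The zero-point energy is the vibrational energy left at absolute zero; the saddle point's share less the starting point's is added to the electronic barrier. With zero-point energy the barrier of this step reads 4.7 kcal/mol, in electronic energy 2.7 kcal/mol: they differ by the correction, +2.0 kcal/mol. 44 steps of the class are counted: their median correction is +1.4 kcal/mol, and four of five run from +1.0 kcal/mol to +1.8 kcal/mol; this step's correction lies over that range. To estimate a further step of this class, add 1.4 kcal/mol to its electronic barrier and expect to be within 0.4 kcal/mol, as for at least four in five counted steps. This step's own sum, 4.1 kcal/mol, misses the computed 4.7 kcal/mol by 0.6 kcal/mol: outside the margin.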